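`C[C:4](O)=[C:9](C)C.[NH2:6][NH2:5]`

Let us start with what has to happen on the board. We have to make two bonds and break two: C4-H5 forms and C9-H6 forms, N5-H5 breaks and N6-H6 breaks. In the drawn structures, N5-N6 rises to a double bond and C4-C9 drops to a single bond.

Here are the partners. In `C[C:4](O)=[C:9](C)C`, C4 carries the hydroxyl group and one methyl group, and C9 carries two methyl groups. In `[NH2:6][NH2:5]`, H5 is bonded to N5 and H6 is bonded to N6. So each nitrogen gives up one hydrogen, and each carbon of the double bond takes one: H5 goes from N5 to C4, H6 goes from N6 to C9. What we end with is `C[CH:9](C)[CH:4](C)O` and `[H]/[N:6]=[N:5]\[H]`. At the transition state the reacting atoms form a ring of six atoms, and those six are C4, C9, H6, N6, N5 and H5.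

We need one convention for the bonds: the bond orders are of Wiberg's kind, in the IAO basis and the charges are IAO charges. Now let us put our questions up. Where along the path does the transition state lie? Which of the new bonds has come further there, and which of the breaking ones? Do the four bonds to hydrogen change together, or one after the other? And how many stages does the path have?

One convention for the heights as well: what follows is electronic energy at B3LYP-D3(BJ)/def2-SVP in the gas phase wherever nothing else is named, with each barrier counted from the complex of the two partners.

We begin with the position of the saddle point. The transition state comes at 34% of the stretch of the path in which the bonds change. Judged by how far the bond changes have come, the transition state is central. Now let us look at the four bonds to H5 and H6 in the molecule at that point, and at its energy. In the calculation, 34% into the stretch of the path in which the bonds change, the electronic energy at B3LYP-D3(BJ)/def2-SVP in the gas phase stands at 47.5 kcal/mol above the complex of the two partners; C4-H5 is 1.51 Å long (bond order 0.28), C9-H6 is 1.23 Å long (0.61), N5-H5 is 1.16 Å long (0.63), N6-H6 is 1.49 Å long (0.32). We write the climb of this step as a barrier of 47.5 kcal/mol in electronic energy above the complex of the two partners at B3LYP-D3(BJ)/def2-SVP in the gas phase. Beside it we write a barrier of 57.6 kcal/mol in electronic energy above the complex of the two partners at ωB97M-V/def2-TZVP//B3LYP-D3(BJ)/def2-SVP in the gas phase.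

Let us compare the bonds at the saddle point. Of the two new bonds, C9-H6 is further along than C4-H5 at the transition state. Of the two breaking bonds, N6-H6 is further along than N5-H5 at the transition state. Across the two partners, at the transition state, N5-H5 is less advanced than C9-H6, and N6-H6 is further along than C4-H5 at the transition state.

Next we take the whole stretch and ask where each bond reaches the middle of its change. For H6, C9-H6 is half changed at 29% of the stretch of the path in which the bonds change, and N6-H6 is half changed at 29% of that stretch. For H5, C4-H5 is half changed at 39% of that stretch, and N5-H5 is half changed at 39% of that stretch. On the matter of stages, the path runs in one stage.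

Now we look at the same four bonds beyond the saddle point, and at the energy there. On the computed path, 98% into the stretch of the path in which the bonds change, the electronic energy at B3LYP-D3(BJ)/def2-SVP in the gas phase stands at 25.1 kcal/mol above the complex of the two partners; C4-H5 is 1.11 Å long (bond order 0.87), C9-H6 is 1.10 Å long (0.89), N5-H5 is 1.86 Å long (0.07), N6-H6 is 1.96 Å long (0.05). The point at 98% of that stretch is not the path's end: its energy stands 13.6 kcal/mol above the minimum at the product end of the path. The step comes with a reaction energy of 11.5 kcal/mol in electronic energy between the minima at the two ends of the path at B3LYP-D3(BJ)/def2-SVP in the gas phase.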